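In `[N-:5]=[N+:6]=[O:8].COC(=O)O[CH:2]=[CH2:4]>>COC(=O)O[C@@H:2]1[O:8][N:6]=[N:5][CH2:4]1`, the alkene carbon C2 carries one hydrogen and the single-bonded oxygen of a methyl carbonate group, and the double bond joins it to C4, an unsubstituted methylene end. That oxygen links C2 to a carbonyl carbon, which bears a methoxy group in turn. The alkene is methyl vinyl carbonate. Its partner is nitrous oxide, an open chain of three atoms: the terminal nitrogen N5 has a negative formal charge, the central nitrogen N6 has a positive one, and the oxygen O8 at the other end is double-bonded to N6. In the same step, O8-C2 forms at the substituted alkene carbon and N5-C4 forms at the methylene end, and both C2-C4 and O8-N6 drop to a single bond. The product holds a new ring of five atoms and carries no formal charges. In it, C2 bears the carbonate oxygen, O8 and one hydrogen, and C4 bears N5 and two hydrogens. For this reaction's class there is a card (a summary in numbers, counted over reactions of one class), made from 32 reactions that we computed ourselves; as drawn, each is a 1,3-dipolar cycloaddition of nitrous oxide to an alkene; without exception they pair nitrous oxide with N-allylmaleimide, or a monosubstituted or 1,1-disubstituted alkene; for each the path counted is the one that bonds the substituted carbon of the alkene to the oxygen end of the dipole. Electronic energies throughout, at ωB97M-V/def2-TZVP//B3LYP-D3(BJ)/def2-SVP in the gas phase; barriers are measured from the separated molecules. From 27.0 kcal/mol to 28.4 kcal/mol run the middle eight tenths of the card's barriers; the median of all is 27.8 kcal/mol. The card's test on itself: each member is left out in turn and given the median of the others; the mean absolute error is 0.6 kcal/mol, and 97% of the estimates lie within two kcal/mol. This reaction's own estimate, made without it, is 27.8 kcal/mol. Calculated, this reaction's barrier is 28.2 kcal/mol. Against the card's middle eight tenths this barrier lies inside the span. At 0.4 kcal/mol too low, the estimate's miss is smaller than the card's mean error of 0.6 kcal/mol. At the saddle point, O8-C2: between 2.11 Å and 2.23 Å in eight of ten of the card's reactions, 2.13 Å by the card's estimate, 2.12 Å in the calculation; N5-C4: between 1.91 Å and 2.01 Å in eight of ten of the card's reactions, 1.97 Å by the card's estimate, 1.97 Å in the calculation.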